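`CO[C@H:6]1[C:5](=O)[CH:4]=[C:8]1Cc1ccccc1>>CO/[CH:6]=[C:8](/Cc1ccccc1)[CH:4]=[C:5]=O`

`CO[C@@H:6]1[C:5](=O)[CH:4]=[C:8]1O[Si](C)(C)C>>CO/[CH:6]=[C:8](/O[Si](C)(C)C)[CH:4]=[C:5]=O`

One class holds both reactions shown: taken from left to right as drawn, either one is an electrocyclic ring opening of a cyclobutenone to a vinylketene.

Shared core first. Each left-hand side is a cyclobutenone: a four-membered carbon ring carrying a ketone and a methoxy group. Each right-hand side is an open-chain vinylketene. The labels work alike in both: C5 is the ketone carbon, C6 the carbon bearing the methoxy group, C4 the ring carbon bearing only a hydrogen, and C8 the ring carbon bearing the varied group. Now the bond changes, the same for both members. C5-C6 is lost, so the ring is gone. C5-C4 rises to a double bond, which gives the ketene unit at C4 and C5. C8-C6 rises to a double bond, and C4-C8 drops to a single bond.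

The one changed group is the substituent on C8: a benzyl group in the benzyl member, a trimethylsiloxy group in the trimethylsiloxy member. On the left-hand side it sits directly on C8, an atom whose bonds to C4 and C6 both change. On the right-hand side it is on C8 again, now a chain carbon double-bonded to C6 and single-bonded to C4. The atom attached to C8 is a methylene carbon in the benzyl member and an oxygen bearing the silicon in the trimethylsiloxy member.

The same structures, optimised at B3LYP-D3(BJ)/def2-SVP, are used for both kinds of energy, and the harmonic frequencies come from that level; both reaction energies are defined alike: the difference between the reactant and the product, each at its lowest located minimum, with the left-hand side subtracted; reaction energies are ranked with their signs, the more negative being the lower, and not ranked at 1.0 kcal/mol or less apart; what is compared throughout is the reaction energy at B3LYP-D3(BJ)/def2-SVP in the gas phase; a molecule's zero-point-corrected energy takes in, beside the electronic energy, the energy that its harmonic vibrations keep at absolute zero.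

The reaction energies in electronic energy are -5.8 kcal/mol (the benzyl member) and 3.7 kcal/mol (the trimethylsiloxy member); the difference comes to 9.5 kcal/mol, and the lower value belongs to the benzyl member.

The benzyl member's reaction energy in the zero-point-corrected energy amounts to -7.0 kcal/mol, the trimethylsiloxy member's to 2.2 kcal/mol, so that the benzyl member lies 9.2 kcal/mol lower.

Run the trimethylsiloxy member's reaction forwards and the benzyl member's backwards, on paper: the energy of that exchange is the trimethylsiloxy member's reaction energy less the benzyl member's.

Between electronic energy and the zero-point-corrected energy the shifts in reaction energy are -1.2 kcal/mol for the benzyl member, -1.5 kcal/mol for the trimethylsiloxy member; the difference reads +9.5 kcal/mol in electronic energy and +9.2 kcal/mol in the zero-point-corrected energy and so changes by 0.3 kcal/mol.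

From 256 reactions of this class 275 pairs were formed and counted: the median shift of a reaction energy is 1.1 kcal/mol in size, the median change of a difference 0.2 kcal/mol; eight in ten differences change by 0.4 kcal/mol or less; for the 198 pairs that can be ranked in electronic energy, the ranking in the zero-point-corrected energy is the same in 193, reversed in none and too close to call in 5; this pair was itself counted.

If the pair is a new one of this class, estimate the difference in the zero-point-corrected energy by the one in electronic energy; eight times out of ten the two lie within 0.4 kcal/mol; the ranking is kept in 193 of 198 ranked pairs; the 0.2 kcal/mol of a difference compares with 1.1 kcal/mol for a reaction energy on its own: at least double; the 0.4 kcal/mol reflects how the differences scatter, not how accurate the harmonic treatment is.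

This pair's own difference changes by 0.3 kcal/mol between the two settings, within the rule's 0.4 kcal/mol; and the benzyl member keeps the lower reaction energy from electronic energy to the zero-point-corrected energy.

How often such an estimate holds was counted on some computed cases of the class; for further cases it may hold less often.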